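`FC(F)[CH2:6][OH:8].C[C:1](c1ccoc1)=[O:2]`

Study note, for my own later use. C6 carries the hydroxyl oxygen O8, the hydrogen H6 and, right next to it, the difluoromethyl group. C1 is a carbonyl carbon: it bears a methyl group and the furan ring, and it is double-bonded to O2.

The step as drawn: `FC(F)[CH2:6][OH:8].C[C:1](c1ccoc1)=[O:2]>>FC(F)[CH:6]=[O:8].C[C@H:1](c1ccoc1)[OH:2]`.

The step drawn here, read from left to right, is an uncatalysed transfer of two hydrogens from an alcohol to a carbonyl group.

Reading the drawing, H6-C6 and O8-H8 break, while H6-C1 and H8-O2 form.

The forecaster pictured both hydrogens moving through one cyclic arrangement, so the path should have a single stage. The forecaster reasoned that the difluoromethyl group would make C6 a poor hydride donor and would destabilise the aldehyde formed. Conjugation with the furan ring should make C1 a reluctant hydride acceptor. Both effects were expected to make the step endothermic, with a late transition state. The forecaster argued that the fluorines would make the hydroxyl on O8 acidic and that O2 would accept the proton well, so the O8-H8 change should come before the H6-C1 change. Neutral transfers with no catalyst should be costly, and the forecaster thought that the electron-poor donor would raise that cost.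

Now the calculation, and its conventions: energies are given in electronic energy at B3LYP-D3(BJ)/def2-SVP in the gas phase and a barrier is counted from the complex of the two partners, unless something else is named. Also, the charges are IAO charges and the bond orders are of Wiberg's kind, in the IAO basis.

Watch H8 between O8 and O2, and H6 between C6 and C1: once 25% of the stretch of the path in which the bonds change lies behind, the electronic energy at B3LYP-D3(BJ)/def2-SVP in the gas phase has come to 29.6 kcal/mol above the complex of the two partners; H6-C1 measures 1.56 Å (bond order 0.19), H8-O2 measures 1.34 Å (0.27), H6-C6 measures 1.16 Å (0.73), O8-H8 measures 1.06 Å (0.61).

Where does the transition state lie? The transition state is reached at 37% of the stretch of the path in which the bonds change. The blind forecast that the transition state would be late does not hold: judged by how far the bond changes have come at the transition state, 55% on average (under 40% early, over 60% late), the transition state is central; the per cent of the stretch says where it lies on the way, which is another measure.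

How high is the climb? It comes out as a barrier that comes to 42.3 kcal/mol above the complex of the two partners, in electronic energy at ωB97M-V/def2-TZVP//B3LYP-D3(BJ)/def2-SVP in the gas phase. The path itself shows a barrier that comes to 38.3 kcal/mol above the complex of the two partners, in electronic energy at B3LYP-D3(BJ)/def2-SVP in the gas phase. The blind forecast of 46.0 kcal/mol for the barrier in electronic energy above the complex of the two partners at B3LYP-D3(BJ)/def2-SVP in the gas phase lies 7.7 kcal/mol over the calculated value.

Do the bonds change together or one after the other? The blind forecast that O8-H8 would change before H6-C1 along the path stays open: the calculation does not settle it.

As for the profile, the forecast that the path would run in one stage holds: the path has a single stage.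

Now look at H6 and H8 again, at C1 and O2: once 99% of the stretch of the path in which the bonds change lies behind, the electronic energy at B3LYP-D3(BJ)/def2-SVP in the gas phase has come to 26.0 kcal/mol above the complex of the two partners; H6-C1 measures 1.12 Å (bond order 0.85), H8-O2 measures 0.98 Å (0.80), H6-C6 measures 1.86 Å (0.07), O8-H8 measures 1.79 Å (0.07).

From the point at 99% of that stretch the energy has 9.0 kcal/mol yet to fall to the minimum at the product end of the path. The calculation gives a reaction energy that comes to 17.0 kcal/mol between the minima at the two ends of the path, in electronic energy at B3LYP-D3(BJ)/def2-SVP in the gas phase.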